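In `C[C:5](F)=[C:3]=O.CCC[CH:7]=[O:1]>>CCC[C@H:7]1[C@@:5](C)(F)[C:3](=O)[O:1]1` the bonds to make are C5-C7 and C3-O1, and the bonds to take from double to single are C5-C3 and C7-O1. As drawn, from left to right, this step is a [2+2] cycloaddition of a ketene with a carbonyl compound to a beta-lactone.

The ketene is `C[C:5](F)=[C:3]=O`. Note to self: C3 is its central carbon, double-bonded to C5 on one side and to an unlabelled oxygen on the other, and it carries nothing else. C5 is the substituted end, bearing a methyl group and a fluorine. The carbonyl compound is butanal, `CCC[CH:7]=[O:1]`. Its C7 bears a hydrogen and an unbranched propyl chain and is double-bonded to O1. Neither reactant has a ring or a stereocentre as drawn.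

C5-C7 forms between one carbon of each molecule. C3-O1 forms between the central ketene carbon and the aldehyde oxygen. C5-C3 drops to a single bond, and C7-O1 drops to a single bond. The unlabelled oxygen keeps its double bond to C3 on both sides of the arrow.

The product is `CCC[C@H:7]1[C@@:5](C)(F)[C:3](=O)[O:1]1`. What's new is a four-membered ring made of O1, C3, C5 and C7. C3 is now an ester carbon, with the ring oxygen O1 beside its carbonyl oxygen. C5 now has four carbon or fluorine neighbours and no hydrogen: methyl, fluorine, C3 and C7. C7 now bears O1 in place of its old double bond. C5 and C7 are both stereocentres, each drawn with a defined configuration.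

Gas phase, electronic energies, barriers from the separated molecules; the geometries come from B3LYP-D3(BJ)/def2-SVP. -5.5 kcal/mol: by so much this step's barrier moves from B3LYP/def2-SVP, 17.5 kcal/mol, to B3LYP-D3(BJ)/def2-SVP, 12.0 kcal/mol. That move has a median of -5.8 kcal/mol in its class (357 steps computed alike) and runs from -7.6 kcal/mol to -4.4 kcal/mol in eight of ten: this step lies inside that span. A next step of this class computed alike: its barrier at B3LYP/def2-SVP plus the class's median, give or take 1.8 kcal/mol, is what to expect at B3LYP-D3(BJ)/def2-SVP: it held in eight of ten or more of these steps. This step's own sum, 11.7 kcal/mol, misses its barrier at B3LYP-D3(BJ)/def2-SVP by 0.3 kcal/mol: within the allowance.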